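The bonds come before anything else: in `N#CC[N:2]=[N+:4]=[N-:3].C[C:1]#[C:9]c1ccc(Br)cc1>>C[c:1]1[n:3][n:4][n:2](CC#N)[c:9]1-c1ccc(Br)cc1` we have to make N2-C9 and N3-C1, and the drawing shows no bond broken outright. Let us read the atoms off the board. N2 carries the cyanomethyl group, C9 carries the bromophenyl ring, and C1 carries the methyl group. So the nitrogen with the substituent ends up joined to the carbon with the ring. On the left, N4 has the formal positive charge and N3 the formal negative charge, N4-N3 is drawn as a double bond, and C9-C1 is drawn as a triple bond. On the right, we see no formal charges, and both of those bonds stand inside a five-membered ring of C1, N3, N4, N2 and C9.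

As drawn, from left to right, this step is a 1,3-dipolar cycloaddition of an azide to an alkyne.

We have the saddle point and the minima on both sides as optimised at B3LYP-D3(BJ)/def2-SVP, and every other level is a single point on those geometries. Now our questions. What does the dispersion term do to the barrier? What does each other level do to it? And how high is the barrier at each of them?

For our purposes here, unless something else is named, barriers are counted from the complex of the two partners and given in electronic energy, in the gas phase, at B3LYP-D3(BJ)/def2-SVP.

We begin with the dispersion term: at B3LYP-D3(BJ)/def2-SVP, in electronic energy, the D3(BJ) dispersion term moves the barrier, counted from the complex of the two partners, by 0.2 kcal/mol: the two values count as about the same. Now we change the level itself, and we take the shifts one at a time. Set against B3LYP-D3(BJ)/def2-SVP, PBE0-D3(BJ)/def2-SVP//B3LYP-D3(BJ)/def2-SVP moves the barrier, counted from the complex of the two partners, by 0.4 kcal/mol: the two values count as about the same; both barriers are in electronic energy in the gas phase. Our next entry concerns another level: set against B3LYP-D3(BJ)/def2-SVP, M06-2X/def2-TZVP//B3LYP-D3(BJ)/def2-SVP raises the barrier, counted from the complex of the two partners, by 6.9 kcal/mol; both barriers are in electronic energy in the gas phase. One further entry goes beside it: set against B3LYP-D3(BJ)/def2-SVP, ωB97X-D/def2-TZVP//B3LYP-D3(BJ)/def2-SVP raises the barrier, counted from the complex of the two partners, by 5.8 kcal/mol; both barriers are in electronic energy in the gas phase.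

With the shifts on the board, we can write down the barriers themselves. The level of the geometries gives a 21.5 kcal/mol barrier in electronic energy above the complex of the two partners at B3LYP-D3(BJ)/def2-SVP in the gas phase. Beside it we write a 21.7 kcal/mol barrier in electronic energy above the complex of the two partners at B3LYP/def2-SVP//B3LYP-D3(BJ)/def2-SVP in the gas phase. Then comes a 21.1 kcal/mol barrier in electronic energy above the complex of the two partners at PBE0-D3(BJ)/def2-SVP//B3LYP-D3(BJ)/def2-SVP in the gas phase. The same saddle point carries a 22.6 kcal/mol barrier in electronic energy above the complex of the two partners at PBE0-D3(BJ)/def2-TZVP//B3LYP-D3(BJ)/def2-SVP in the gas phase. Our list continues with a 28.4 kcal/mol barrier in electronic energy above the complex of the two partners at M06-2X/def2-TZVP//B3LYP-D3(BJ)/def2-SVP in the gas phase. It closes with a 27.3 kcal/mol barrier in electronic energy above the complex of the two partners at ωB97X-D/def2-TZVP//B3LYP-D3(BJ)/def2-SVP in the gas phase.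

Now the reaction energies, level by level in the same order. We open this column with a reaction energy of -63.1 kcal/mol in electronic energy between the minima at the two ends of the path at B3LYP-D3(BJ)/def2-SVP in the gas phase. Under it stands a reaction energy of -62.8 kcal/mol in electronic energy between the minima at the two ends of the path at B3LYP/def2-SVP//B3LYP-D3(BJ)/def2-SVP in the gas phase. Then we write a reaction energy of -72.6 kcal/mol in electronic energy between the minima at the two ends of the path at PBE0-D3(BJ)/def2-SVP//B3LYP-D3(BJ)/def2-SVP in the gas phase. The entry below is a reaction energy of -67.8 kcal/mol in electronic energy between the minima at the two ends of the path at PBE0-D3(BJ)/def2-TZVP//B3LYP-D3(BJ)/def2-SVP in the gas phase. We continue with a reaction energy of -61.2 kcal/mol in electronic energy between the minima at the two ends of the path at M06-2X/def2-TZVP//B3LYP-D3(BJ)/def2-SVP in the gas phase. The column closes with a reaction energy of -64.4 kcal/mol in electronic energy between the minima at the two ends of the path at ωB97X-D/def2-TZVP//B3LYP-D3(BJ)/def2-SVP in the gas phase.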